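`C[C:7](=[O:8])[C:5](c1ncco1)=[C:1]=[O:2].CO[C:3]#[CH:9]`

One carbon atom, C5, stands at the centre of the first reactant. It carries the ketene unit, with C1 double-bonded to both C5 and O2; the acetyl group, with carbonyl carbon C7, carbonyl oxygen O8 and a methyl group on C7; and an oxazole ring, attached through the ring carbon that lies between its nitrogen and its oxygen. The second reactant is a terminal alkyne: C3 bears a methoxy group and C9 bears a hydrogen. O8 and C1 are the two ends of the chain O8, C7, C5, C1, and C3 and C9 are the two atoms of the triple bond. The reaction as drawn is `C[C:7](=[O:8])[C:5](c1ncco1)=[C:1]=[O:2].CO[C:3]#[CH:9]>>CO[c:3]1[o:8][c:7](C)[c:5](-c2ncco2)[c:1](=[O:2])[cH:9]1`. The step drawn here, read from left to right, is a [4+2] cycloaddition of an alpha-oxoketene with an alkyne to a 4H-pyran-4-one.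

Two bonds form. O8-C3 joins the acetyl oxygen to the carbon bearing the methoxy group, and C1-C9 joins the ketene carbon to the carbon that carries the hydrogen. With them a ring closes, made up of O8, C7, C5, C1, C9 and C3. The methyl group stays on C7, the oxazole ring on C5, and O2 on C1 as the ring carbonyl oxygen. In the drawn product C7-C5 gains double-bond character, O8-C7 drops to a single bond, C5-C1 drops to a single bond, and C3-C9, a triple bond in the alkyne, stands as a ring bond.

The drawing leaves open where the transition state lies, how high it stands and in what order the two new bonds change. For the figures below, unless something else is named, an energy here is an electronic energy at B3LYP-D3(BJ)/def2-SVP in the gas phase, and a barrier is counted from the complex of the two partners. Likewise, bond orders are Wiberg bond orders in the IAO basis.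

Where does the transition state lie? The transition state comes at 18% of the stretch of the path in which the bonds change. How high does it stand? The climb comes out as a 12.0 kcal/mol barrier in electronic energy above the complex of the two partners at B3LYP-D3(BJ)/def2-SVP in the gas phase. Beside it stands a 16.8 kcal/mol barrier in electronic energy above the complex of the two partners at ωB97M-V/def2-TZVP//B3LYP-D3(BJ)/def2-SVP in the gas phase. How far have the forming bonds changed at that point? The two forming bonds have made 15% of their change in bond order at the transition state, on average: by that measure (under 40% early, over 60% late) it is early; where it lies on the way, in per cent of the stretch, is another measure. Which of the two has come further there? C1-C9 is further along than O8-C3 at the transition state.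

The bonds to watch along the path are C1-C9 and O8-C3: 25% into the stretch of the path in which the bonds change, the electronic energy at B3LYP-D3(BJ)/def2-SVP in the gas phase stands at 11.5 kcal/mol above the complex of the two partners; O8-C3 is 2.58 Å long (bond order 0.04), C1-C9 is 1.97 Å long (0.43). Do the two bonds change together or one after the other? Along the path O8-C3 lags behind C1-C9. In terms of the stretch, C1-C9 is half changed at 31% of the stretch of the path in which the bonds change, and O8-C3 is half changed at 71% of that stretch. As for the overall form of the path, along the path the bonds change in one stage.

Returning to O8-C3 and C1-C9, 98% into the stretch of the path in which the bonds change, the electronic energy at B3LYP-D3(BJ)/def2-SVP in the gas phase stands at 48.1 kcal/mol below the complex of the two partners; O8-C3 is 1.42 Å long (bond order 0.99), C1-C9 is 1.47 Å long (1.05). At 98% of that stretch the path is not yet at its end: the energy there lies 17.9 kcal/mol above the minimum at the product end of the path. The step as a whole has a -66.0 kcal/mol reaction energy in electronic energy between the minima at the two ends of the path at B3LYP-D3(BJ)/def2-SVP in the gas phase.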